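What happens to the atoms in this step, and how far apart do its reaction energies lie?

Let us take it slowly and begin with the drawing: `C/[N+:2]([O-:3])=[CH:7]/C1CC1.N#CC[CH:4]=[CH2:9]>>C[N:2]1[O:3][CH2:9][C@H:4](CC#N)[C@@H:7]1C1CC1`.

As drawn, from left to right, this step is a 1,3-dipolar cycloaddition of a nitrone to an alkene.

Look first at what sits on the reacting atoms. In the nitrone, the carbon C7 bears a cyclopropyl group and one hydrogen, and a double bond joins it to N2. N2 carries a methyl group and the formal positive charge, while O3, bonded to N2, carries the formal negative charge. The second molecule on the left is a terminal alkene. Its C9 is a methylene end, and C4, the other carbon of the double bond, bears one hydrogen and a cyanomethyl group.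

The right side holds one molecule, with a five-membered ring in which a nitrogen and an oxygen are bonded to each other. Two new bonds link the former partners: C7-C4 forms between the nitrone's carbon and the substituted alkene carbon, and O3-C9 forms between the oxygen and the methylene end. C7-N2 drops to a single bond, and C4-C9 drops to a single bond. The formal charges on N2 and O3 are gone on the product side. C4 and C7 are now stereocentres, and the drawing gives each a defined configuration.

The two reaction energies told here are taken between the separate, relaxed molecules of the two sides, as the product side's energy less the reactant side's; the level is B3LYP-D3(BJ)/def2-SVP in the gas phase, for geometries and harmonic frequencies too; in this class two molecules become one.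

This step's reaction energy: -28.4 kcal/mol in electronic energy, -24.2 kcal/mol with zero-point energy; the correction is +4.2 kcal/mol.

Zero-point energy is what vibrations hold even at absolute zero; two molecules end as one, so free motion has turned into further vibrations, and the product side holds more zero-point energy.

Whatever the class, over 22,029 computed steps in which two molecules become one, the largest with 28 non-hydrogen atoms, the corrections centre on a median of +4.5 kcal/mol, with four in five between +3.4 kcal/mol and +5.6 kcal/mol; for a similar step of a class not counted here: add 4.5 kcal/mol to its electronic reaction energy; margin 1.1 kcal/mol. That count is mostly of cycloadditions, though, and a whole class of any kind can lie outside its margin.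

+4.2 kcal/mol is the median correction of 494 counted steps of this one class; four in five of them lie from +3.6 kcal/mol to +4.7 kcal/mol; this step's own correction lies inside that range.

To estimate the reaction energy with zero-point energy of a further step of this class, add 4.2 kcal/mol to its electronic reaction energy and allow 0.6 kcal/mol, as far as that range reaches from the median; the margins told here describe the correction's spread, not the reaction energy's accuracy.

On this step, by the count of molecules alone, -28.4 kcal/mol plus 4.5 kcal/mol gives -23.9 kcal/mol, 0.3 kcal/mol from the computed -24.2 kcal/mol: inside the count's margin of 1.1 kcal/mol.

With the class's median, -28.4 kcal/mol plus 4.2 kcal/mol, the estimate for this step, -24.2 kcal/mol, meets the computed value to the tenth; on this step the class's rule is the closer of the two.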